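In `Cl/[CH:9]=[CH:3]/[CH:6]=[CH2:7].Clc1ccccc1[CH:5]=[O:4]>>Clc1ccccc1[C@H:5]1[C@H:9](Cl)[CH:3]=[CH:6][CH2:7][O:4]1`, two bonds have to be made, C9-C5 and C7-O4. None of the drawn bonds breaks outright, yet the bonding around them changes across the arrow. C5-O4, the carbonyl of the aldehyde `[O:4]=[CH:5]c1ccccc1Cl`, drops to a single bond. In the diene `[CH2:7]=[CH:6]/[CH:3]=[CH:9]/Cl`, C9-C3 drops to a single bond and C6-C7 drops to a single bond, while C3-C6 rises to a double bond. C9 is the carbon that bears the chlorine, and it keeps that chlorine in the product. C5 is the aldehyde carbon, and it keeps the ortho-chlorophenyl ring. C7 is the methylene end of the diene, and it is joined to the former carbonyl oxygen, O4. The drawn product therefore holds a six-membered ring of C5, C9, C3, C6, C7 and O4, with one double bond in it, C3-C6.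

As drawn, from left to right, this step is a hetero-Diels-Alder reaction of a diene with a heterodienophile.

The saddle point and the minima on both sides were optimised at B3LYP-D3(BJ)/def2-SVP in the gas phase, and every other level in this discussion is a single point on those geometries. The transition state is exo, and its reacting atoms form a ring of six atoms. How high is the barrier for this step, and how large is its reaction energy? What do the other levels give for each, and how far do their barriers lie from the number at the geometry's own level?

Energies are given in electronic energy at B3LYP-D3(BJ)/def2-SVP in the gas phase and a barrier is counted from the separated molecules, unless something else is named. For the climb to the saddle point, the calculation arrives at a 21.1 kcal/mol barrier at B3LYP-D3(BJ)/def2-SVP in the gas phase, in electronic energy, above the separated molecules. Across the whole step it finds a reaction energy of -23.0 kcal/mol at B3LYP-D3(BJ)/def2-SVP in the gas phase, in electronic energy, between the separate, relaxed molecules of the two sides.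

Two single-point levels remain, and both carry the same basis set. The first of them assigns the step a 24.8 kcal/mol barrier at M06-2X/6-311+G(d,p)//B3LYP-D3(BJ)/def2-SVP in the gas phase, in electronic energy, above the separated molecules. The whole step there comes to a reaction energy of -27.0 kcal/mol at M06-2X/6-311+G(d,p)//B3LYP-D3(BJ)/def2-SVP in the gas phase, in electronic energy, between the separate, relaxed molecules of the two sides. Going from B3LYP-D3(BJ)/def2-SVP to M06-2X/6-311+G(d,p)//B3LYP-D3(BJ)/def2-SVP, in electronic energy in the gas phase, raises the barrier, counted from the separated molecules, by 3.7 kcal/mol.

The second single-point level assigns the step a 28.0 kcal/mol barrier at ωB97X-D/6-311+G(d,p)//B3LYP-D3(BJ)/def2-SVP in the gas phase, in electronic energy, above the separated molecules. Its figure for the whole step is a reaction energy of -24.3 kcal/mol at ωB97X-D/6-311+G(d,p)//B3LYP-D3(BJ)/def2-SVP in the gas phase, in electronic energy, between the separate, relaxed molecules of the two sides. Going from B3LYP-D3(BJ)/def2-SVP to ωB97X-D/6-311+G(d,p)//B3LYP-D3(BJ)/def2-SVP, in electronic energy in the gas phase, raises the barrier, counted from the separated molecules, by 6.9 kcal/mol.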